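The task is to follow the step `C[C:3]#[N+:4][CH2-:6].C[C:1](C)=[CH:2]C1CC1>>C[C:3]1=[N:4][CH2:6][C@@H:2](C2CC2)[C:1]1(C)C` from the two partners to the ring, bond by bond, and to say how high its barrier stands and where on the path it lies.

Begin with the groups on the reacting atoms. In `C[C:3]#[N+:4][CH2-:6]`, C3 carries a methyl group and a triple bond to N4, which bears the formal positive charge. N4 is joined to C6, a methylene end with the formal negative charge. In `C[C:1](C)=[CH:2]C1CC1`, C1 carries two methyl groups and a double bond to C2. C2 carries one hydrogen and a cyclopropyl group. The cyclopropyl group is a three-membered ring, and it stands unchanged in the drawn product `C[C:3]1=[N:4][CH2:6][C@@H:2](C2CC2)[C:1]1(C)C`.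

Comparing the two sides, two bonds form: C3-C1 and C6-C2. C1-C2 drops to a single bond, and C3-N4 drops to a double bond. The product carries a five-membered ring. The two methyl groups of the alkene now sit on one ring carbon, next to the carbon that bears the cyclopropyl group. C3 keeps its methyl group and C6 keeps its two hydrogens, now inside the ring. As drawn, from left to right, this step is a 1,3-dipolar cycloaddition of a nitrile ylide to an alkene.

Two conventions hold for the path. The level is B3LYP-D3(BJ)/def2-SVP in the gas phase, the energies are given in electronic energy and a barrier is counted from the complex of the two partners, unless something else is named. The bond orders are of Wiberg's kind, in the IAO basis and the charges are IAO charges.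

The atoms to watch are the pair C3 and C1 and the pair C6 and C2. At 1% of the stretch of the path in which the bonds change, the electronic energy at B3LYP-D3(BJ)/def2-SVP in the gas phase is 9.0 kcal/mol above the complex of the two partners, with C3-C1 at 2.70 Å (bond order 0.05), C6-C2 at 2.91 Å (0.05).

Where does the transition state lie? The transition state is reached at 35% of the stretch of the path in which the bonds change.

How high is the barrier? The calculation gives a 13.4 kcal/mol barrier at B3LYP-D3(BJ)/def2-SVP in the gas phase, in electronic energy, above the complex of the two partners. Beside it stands a 14.8 kcal/mol barrier at ωB97M-V/def2-TZVP//B3LYP-D3(BJ)/def2-SVP in the gas phase, in electronic energy, above the complex of the two partners.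

How far have the forming bonds come at that point? At the transition state the two forming bonds stand, on average, at 24% of their change in bond order; under 40% counts as early and over 60% as late, so it is early; the per cent of the stretch measures something else, the place on the way.

Which of C3-C1 and C6-C2 has come further there? C3-C1 and C6-C2 are about equally far along at the transition state.

Do the two bonds change together or one after the other along the path? Along the path C6-C2 and C3-C1 change together. The path runs in one stage.

At what point of the stretch is each bond at the midpoint of its change? C6-C2 has made half of its change by 52% of the stretch of the path in which the bonds change, and C3-C1 has made half of its change by 54% of that stretch.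

The same four atoms, C3, C1, C6 and C2, come up again past the transition state. At 77% of the stretch of the path in which the bonds change, the electronic energy at B3LYP-D3(BJ)/def2-SVP in the gas phase is 15.9 kcal/mol below the complex of the two partners, with C3-C1 at 1.96 Å (bond order 0.75), C6-C2 at 1.95 Å (0.80). The path goes on beyond the point at 77% of that stretch: the energy there is still 45.6 kcal/mol above the minimum at the product end of the path. Over the step the calculation finds a -61.5 kcal/mol reaction energy at B3LYP-D3(BJ)/def2-SVP in the gas phase, in electronic energy, between the minima at the two ends of the path. This step's reaction energy is better taken from ωB97M-V/def2-TZVP, which on the same geometries gives -71.1 kcal/mol.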